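Student: When `C=N` adds across the nitrogen-nitrogen double bond of `O/N=N/O`, what happens on the way, and in which sequence do the bonds change?

Tutor: Let us start at the reactant end, with the two molecules side by side and every bond still as drawn. With labels, the imine is `C=[NH:5]`: the nitrogen N5 is doubly bonded to a methylene carbon and carries the hydrogen H5. Its partner is `O/[N:6]=[N:4]/O`: N6 and N4 are joined by a double bond, and each of them bears a hydroxyl group. The product is `C=[N:5][N:6](O)[NH:4]O`. Compare the drawings and the list of changes writes itself. N5-N6 forms, so the imine nitrogen is attached to one end of the former double bond. H5-N4 forms at the other end. N5-H5 breaks, which means that the hydrogen passes from one molecule to the other. N4-N6 drops to a single bond. The carbon-nitrogen double bond of the imine and both hydroxyl groups stand unchanged on both sides. The four reacting atoms N5, H5, N4 and N6 form a ring of four atoms at the transition state.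

That leaves the open questions. Does the new nitrogen-nitrogen bond close while the hydrogen is moving, or do these events come one after the other? Where on the path does the transition state lie? How high is the barrier?

Two conventions are needed to follow the path. For the energies, the level is B3LYP-D3(BJ)/def2-SVP in the gas phase and the energies are given in electronic energy, unless something else is named; a barrier is counted from the complex of the two partners. For the bonds, the bond orders are of Wiberg's kind, in the IAO basis.

Now walk along the path and watch three things at each stop: the distance between N5 and N6, the distance from H5 to N4, and the hold of N5 on H5. Near the start of the stretch, 3% into the stretch of the path in which the bonds change, the electronic energy at B3LYP-D3(BJ)/def2-SVP in the gas phase stands at 38.6 kcal/mol above the complex of the two partners; H5-N4 is 2.43 Å long (bond order 0.01), N5-N6 is 1.98 Å long (0.18), N5-H5 is 1.03 Å long (0.90).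

At the next stop, look again at the same three bonds, and ask yourself which of them now looks like a bond of the product and which still looks like a bond of the reactants. In the computed structure 49% into the stretch of the path in which the bonds change, the electronic energy at B3LYP-D3(BJ)/def2-SVP in the gas phase stands at 66.5 kcal/mol above the complex of the two partners; H5-N4 is 2.08 Å long (bond order 0.04), N5-N6 is 1.55 Å long (0.74), N5-H5 is 1.02 Å long (0.84).

You asked about the sequence, and the nitrogen-nitrogen bond and the arriving hydrogen are the pair to compare. The calculation finds that along the path N5-N6 changes before H5-N4. For the departing side of the hydrogen, along the path N5-H5 lags behind N5-N6.

Where does the top of the climb stand? On this scale the transition state lies at 72% of the stretch of the path in which the bonds change. There the four-atom ring is at its summit, and the computed path shows a barrier in electronic energy above the complex of the two partners at B3LYP-D3(BJ)/def2-SVP in the gas phase that comes to 75.6 kcal/mol. A single-point energy on the same geometries yields a barrier in electronic energy above the complex of the two partners at ωB97M-V/def2-TZVP//B3LYP-D3(BJ)/def2-SVP in the gas phase that comes to 76.6 kcal/mol.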